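Notes to self, reading the structures first. The diene `CC[C:4]1=[CH:5][CH:6]=[CH:8]C1` is a five-membered ring: C4 carries the ethyl group, C4 and C5 share one double bond, C6 and C8 share the other, and a ring methylene joins C8 back to C4. That gives two reacting ends, C4 with its ethyl group and C8 with one hydrogen. The dienophile `N#C/[CH:3]=[CH:9]/Cl` is a two-carbon alkene: C3 carries the cyano group and C9 carries the chlorine.

Some changes are common to all paths: C5-C6 rises to a double bond, while C4-C5, C6-C8 and C3-C9 each drop to a single bond. The reacting atoms form a ring of six atoms in every case. The fork lies in which ends meet. On the ortho paths C4-C3 forms and C8-C9 forms. On the meta paths C4-C9 forms and C8-C3 forms. Each pairing comes in an endo and an exo version, four paths in all. The endo ortho path gives `CC[C@@]12C=C[C@@H](C1)[C@@H](Cl)[C@@H]2C#N`, the exo meta path `CC[C@@]12C=C[C@@H](C1)[C@@H](C#N)[C@@H]2Cl`, the endo meta path `CC[C@]12C=C[C@H](C1)[C@@H](C#N)[C@@H]2Cl` and the exo ortho path `CC[C@]12C=C[C@H](C1)[C@@H](Cl)[C@@H]2C#N`.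

The forecaster reasoned that the ethyl group on C4 would push the largest filled-orbital coefficient of the diene to C8. It reasoned that the cyano group would pull the largest empty-orbital coefficient of the dienophile onto C9. The forecaster expected that pairing C8 with C9 and C4 with C3 would give the best overlap, and it expected that both ortho paths would lie below both meta paths. The forecaster thought that the cyano group would gain stabilising overlap with the developing alkene on the endo paths. The forecaster expected that endo would beat exo within each pairing.

What follows is electronic energy at ωB97M-V/def2-TZVP on geometries from B3LYP-D3(BJ)/def2-SVP in the gas phase wherever nothing else is named, with each barrier counted from the separated molecules. The blind forecast that the barriers would rise in the order the endo ortho path, the exo ortho path, the endo meta path and the exo meta path does not hold: in rising order of the barrier in electronic energy above the separated molecules at ωB97M-V/def2-TZVP//B3LYP-D3(BJ)/def2-SVP in the gas phase: the exo ortho path, 13.6 kcal/mol, and the endo ortho path, 13.7 kcal/mol, and the exo meta path, 14.1 kcal/mol, about the same; the endo meta path, 15.2 kcal/mol.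

Now the two ortho paths side by side: the barrier in electronic energy above the separated molecules at ωB97M-V/def2-TZVP//B3LYP-D3(BJ)/def2-SVP in the gas phase of the endo ortho path and that of the exo ortho path lie 0.1 kcal/mol apart, which counts as about the same. The exo ortho path and the endo ortho path lie too close to name a winner. Next, the two exo paths: the barrier in electronic energy above the separated molecules at ωB97M-V/def2-TZVP//B3LYP-D3(BJ)/def2-SVP in the gas phase of the exo meta path and that of the exo ortho path lie 0.5 kcal/mol apart, which counts as about the same. Setting the exo ortho path beside the endo meta path, the barrier in electronic energy above the separated molecules at ωB97M-V/def2-TZVP//B3LYP-D3(BJ)/def2-SVP in the gas phase of the exo ortho path lies 1.6 kcal/mol below that of the endo meta path. The series as a whole spans a range of 1.6 kcal/mol between the lowest and the highest value of the barrier in electronic energy above the separated molecules at ωB97M-V/def2-TZVP//B3LYP-D3(BJ)/def2-SVP in the gas phase in the series.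

On to the transition states themselves. By bond order is meant the Wiberg bond order in the IAO basis, by charge the IAO charge, at B3LYP-D3(BJ)/def2-SVP. The transition state is early in all four paths. How far have the new bonds come? Here the two forming bonds have made 37% of their change in bond order on average at the transition state of the endo ortho path, and the two forming bonds have made 37% of their change in bond order on average at the transition state of the exo meta path. For the other two, the two forming bonds have made 38% of their change in bond order on average at the transition state of the endo meta path, and the two forming bonds have made 37% of their change in bond order on average at the transition state of the exo ortho path.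

How evenly do the two new bonds change? In rising order of the synchronicity at the transition state: the exo ortho path, 0.72; the endo ortho path, 0.81; the exo meta path, 0.89; the endo meta path, 0.95. Bond by bond, at the transition state of the exo ortho path, C4-C3 is less advanced than C8-C9, and at the transition state of the endo meta path, C4-C9 and C8-C3 are about equally far along.

Then the charges on the two dienophile carbons. The structure on the endo ortho path has a charge of -0.23 e on C3 at the transition state of the endo ortho path and a charge of -0.12 e on C9. The exo meta structure has a charge of -0.21 e on C3 at the transition state of the exo meta path and a charge of -0.13 e on C9. The endo meta structure has a charge of -0.21 e on C3 at the transition state of the endo meta path and a charge of -0.15 e on C9. The exo ortho structure has a charge of -0.24 e on C3 at the transition state of the exo ortho path and a charge of -0.11 e on C9.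

Now the product side: In rising order of the reaction energy in electronic energy between the separate, relaxed molecules of the two sides at ωB97M-V/def2-TZVP//B3LYP-D3(BJ)/def2-SVP in the gas phase: the endo ortho path, -34.0 kcal/mol, and the endo meta path, -33.5 kcal/mol, and the exo ortho path, -33.5 kcal/mol, and the exo meta path, -33.4 kcal/mol, about the same.

For comparison, there is a barrier on the endo ortho path of 8.2 kcal/mol in electronic energy above the separated molecules at B3LYP-D3(BJ)/def2-SVP in the gas phase, and next to it a barrier on the exo meta path of 8.6 kcal/mol in electronic energy above the separated molecules at B3LYP-D3(BJ)/def2-SVP in the gas phase. Beside those stand a barrier on the endo meta path of 9.2 kcal/mol in electronic energy above the separated molecules at B3LYP-D3(BJ)/def2-SVP in the gas phase and a barrier on the exo ortho path of 7.6 kcal/mol in electronic energy above the separated molecules at B3LYP-D3(BJ)/def2-SVP in the gas phase.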